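Student: In this reaction of a diene with an aldehyde, which carbon atom of the diene has its charge changed most on the way to the transition state?

Tutor: Here is the reaction as drawn: `C[C:3]([CH:1]=[CH2:5])=[CH2:7].c1csc([CH:9]=[O:8])c1>>C[C:3]1=[CH:1][CH2:5][O:8][C@H:9](c2cccs2)[CH2:7]1`. One partner is a branched diene with a methyl group on an inner carbon, the other a thiophene ring that bears an aldehyde group. Two bonds form, C7-C9 and C5-O8, and a six-membered ring with one oxygen atom closes. In the calculation, where the path begins, the two partners lie side by side in one complex.

The IAO charges on the labelled atoms, at B3LYP-D3(BJ)/def2-SVP, in e, each at the reactant end of the path, at the transition state and at the product end: C7 -0.31, -0.30, -0.26; C3 0.03, 0.07, 0.02; C1 -0.13, -0.19, -0.18; C5 -0.28, -0.12, -0.04; C9 0.25, 0.15, 0.10; O8 -0.40, -0.44, -0.40.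

C5 is the methylene end of the unsubstituted vinyl group of the diene, the carbon that becomes bonded to the aldehyde oxygen O8. For the atoms of the diene and of the aldehyde group, the computed result is that among the labelled atoms C5 has become more positive by 0.16 e on the way to the transition state, more than any other.

The Wiberg bond orders (IAO basis, at B3LYP-D3(BJ)/def2-SVP) of the bonds that change, again at the reactant end of the path, the transition state and the product end: C7-C9 0.01, 0.45, 0.99; C5-O8 0.01, 0.40, 0.96; C3-C1 1.07, 1.40, 1.86; C7-C3 1.85, 1.38, 1.01; C1-C5 1.92, 1.45, 1.02; C9-O8 1.82, 1.39, 0.95.

C7-C9 joins the other methylene end of the diene, next to the methyl-bearing carbon, to the aldehyde carbon that carries the thiophene ring. The transition state has a single imaginary frequency of 529i cm-1; of the stretching of the two forming bonds in that mode C7-C9 makes up the largest share, 56%.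

Added up over the changing bonds that end at one atom, the Wiberg orders at the reactant end of the path, at the transition state and at the product end come to: C5 (C5-O8 and C1-C5): 1.93, 1.85, 1.98, at the transition state neither lowest nor highest by as much as 0.10.

For the endo approach of the thiophene aldehyde to the diene, the calculation gives a barrier in electronic energy above the separated molecules at ωB97M-V/def2-TZVP//B3LYP-D3(BJ)/def2-SVP in the gas phase that comes to 25.0 kcal/mol.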